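Notes to self on a hydrogen shift, starting at the reactant end of the path, where every bond is still as drawn. The reactant is `[CH:5](/[C-:1]=[NH2+:9])=[N:7]/[NH2:8]`. Reading the labels: C5 carries H5, it is joined to the formally anionic C1 on one side and doubly bonded to N7 on the other. C1 has a double bond to the cationic N9, which holds two hydrogens. N7 carries the amino nitrogen N8. The product is `[NH:7]([C:5]#[C:1][NH2:9])[NH2:8]`, and the whole change is `[CH:5](/[C-:1]=[NH2+:9])=[N:7]/[NH2:8]>>[NH:7]([C:5]#[C:1][NH2:9])[NH2:8]`.

What has to happen, read off the drawings. H5 leaves carbon and ends on the neighbouring nitrogen: C5-H5 breaks and N7-H5 forms. The skeleton rearranges around that. N9-C1 drops to a single bond. C5-C1, drawn single in the reactant, is a triple bond in the product. N7-C5 drops to a single bond. The formal charges on C1 and N9 are gone in the product. At the transition state H5, C5 and N7 form a three-membered ring, and some of the changing bonds lie outside that ring.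

Questions to carry along. Where on the path does the transition state lie? How high is the barrier? Where do the two bonds to H5 stand near each end of the stretch?

Conventions, once: the bond orders are of Wiberg's kind, in the IAO basis and the charges are IAO charges. For the energies, energies are given in electronic energy at B3LYP-D3(BJ)/def2-SVP in the gas phase, unless something else is named, and a barrier is counted from the minimum at the reactant end of the path.

Now walk the path. The thing to watch is H5 and its two distances, to C5 and to N7. Near the start, at 6% of the stretch of the path in which the bonds change the electronic energy at B3LYP-D3(BJ)/def2-SVP in the gas phase is 38.2 kcal/mol above the minimum at the reactant end of the path, with N7-H5 at 1.75 Å (bond order 0.05), C5-H5 at 1.12 Å (0.84).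

Next, the top. As for its place, the transition state lies at 54% of the stretch of the path in which the bonds change. There the three-membered ring of H5, C5 and N7 is the thing to look at, and at 54% of the stretch of the path in which the bonds change the electronic energy at B3LYP-D3(BJ)/def2-SVP in the gas phase is 64.0 kcal/mol above the minimum at the reactant end of the path, with N7-H5 at 1.33 Å (bond order 0.41), C5-H5 at 1.29 Å (0.43). On the character of this saddle point, judged by how far the bond changes have come, the transition state is central. On the profile as a whole, the path has a single stage.

How do the two bonds to H5 run through their changes? For the bond that is given up, C5-H5 reaches half of its change at 52% of the stretch of the path in which the bonds change. For the new one, N7-H5 reaches half of its change at 58% of that stretch.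

The height of the climb comes out as a 64.0 kcal/mol barrier in electronic energy above the minimum at the reactant end of the path at B3LYP-D3(BJ)/def2-SVP in the gas phase. A single-point energy on the same geometries yields a 64.4 kcal/mol barrier in electronic energy above the minimum at the reactant end of the path at ωB97M-V/def2-TZVP//B3LYP-D3(BJ)/def2-SVP in the gas phase.

Last, the product side, again with an eye on H5 and its two partners: at 97% of the stretch of the path in which the bonds change the electronic energy at B3LYP-D3(BJ)/def2-SVP in the gas phase is 37.8 kcal/mol above the minimum at the reactant end of the path, with N7-H5 at 1.06 Å (bond order 0.83), C5-H5 at 1.61 Å (0.04).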